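Student: What would somebody who sees only the two structures guess for the saddle point of this step, and how do those guesses compare with the calculation?

Tutor: The forecaster pictured the step as a cyclic transfer done in one motion. The forecaster thought that a ring of reacting atoms would form at the transition state. Let me set the structures down so that you can read the bonds yourself. The reactant is `CN(C[CH:9]=[CH2:7])[CH:1]([OH:4])[OH:5]` and the product is `CN(C[CH:9]([OH:4])[CH3:7])[CH:1]=[O:5]`. In the reactant C1 carries two hydroxyl groups, with oxygens O4 and O5, and H5 sits on O5. C9 and C7 are the two carbons of the alkene, C7 being the terminal one. Between the two pictures C7-H5 forms and C9-O4 forms. O5-H5 breaks and C1-O4 breaks. The six reacting atoms make one ring at the saddle point.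

On the barrier, the forecaster reasoned that the nitrogen on C1 should help as the carbon-oxygen bond stretches. It reasoned that the amide formed should pull the product down in energy. Against that, the forecaster argued that two sigma bonds would have to break while the double bond is only partly used up, and that moving a hydrogen to carbon in a ring should be costly. The forecaster concluded that an uncatalysed transfer of this kind would carry a high barrier, which it expected the nitrogen and the amide to ease somewhat.

On the geometry, the forecaster expected the hydrogen transfer to stand near its middle, with the bond from O5 to H5 stretched accordingly. It expected the new carbon-oxygen bond to be still long, since it thought that such bonds should form reluctantly in ene-like transfers. Weighing the energy released against the amount of bond reorganisation, the forecaster judged that the transition state should be central.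

Now to what the calculation gives. For the geometry, the saddle point shows lengths of 1.27 Å for C7-H5 and 1.99 Å for C9-O4 and 1.41 Å for O5-H5 and 1.63 Å for C1-O4 at the transition state. Before we ask how far each bond has come, note that the charges are IAO charges and the bond orders are of Wiberg's kind, in the IAO basis, at B3LYP-D3(BJ)/def2-SVP on the data set's geometries. For the two bonds to hydrogen, O5-H5 has made 64% of its change in bond order at the transition state, and C7-H5 has made 57% of its change in bond order. For the two carbon-oxygen bonds, C9-O4 has made 39% of its change in bond order, and C1-O4 has made 30% of its change in bond order. Over all four bonds, on average the four forming and breaking bonds stand at 48% of their change in bond order.

For the energies we need a convention: the level is B3LYP-D3/TZVP in the gas phase and the energies are given in electronic energy, unless something else is named; a barrier is counted from the reactant as the data set optimised it on its own. The energies are the RGD1 data set's own, at B3LYP-D3/TZVP; the set assigned the saddle point to this reaction with a trained classifier and reports no path followed from it at a DFT level; bond orders and charges are ours, at B3LYP-D3(BJ)/def2-SVP on the data set's geometries. The calculation gives a 56.7 kcal/mol barrier in electronic energy at B3LYP-D3/TZVP in the gas phase (above the reactant as the data set optimised it on its own). Between the two sides it gives a reaction energy of -26.4 kcal/mol in electronic energy at B3LYP-D3/TZVP in the gas phase (between the molecules of the two sides, each as the data set optimised it on its own). For the way back it gives a reverse barrier of 83.1 kcal/mol in electronic energy at B3LYP-D3/TZVP in the gas phase (above the product as the data set optimised it on its own).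

That leaves the verdicts, item by item. On the height of the barrier, the blind forecast of 44.0 kcal/mol for the barrier in electronic energy at B3LYP-D3/TZVP in the gas phase (above the reactant as the data set optimised it on its own) came out 12.7 kcal/mol too low. On where the saddle point stands, the blind forecast that the transition state would be central holds: the saddle point is central. On the new carbon-oxygen bond, the blind forecast of 2.05 Å for C9-O4 at the transition state came out 0.06 Å too long, which counts as a hit. On the breaking bond to hydrogen, the forecast of 1.30 Å for O5-H5 came out 0.11 Å too short, which counts as a hit.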